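`C[S@@:4]([CH2:5][C:1](OC(F)(F)F)=[CH2:8])=[O:2]`

Start with the bonds that have to be made and broken: C8-O2 has to form and C5-S4 has to break, and you read both off the reaction as drawn, `C[S@@:4]([CH2:5][C:1](OC(F)(F)F)=[CH2:8])=[O:2]>>C[S:4][O:2][CH2:8][C:1](OC(F)(F)F)=[CH2:5]`. The step drawn here, read from left to right, is a [2,3]-sigmatropic rearrangement of an allylic sulfoxide or selenoxide (the Mislow-Evans type).

What are you looking at on the left? A sulfoxide. S4 carries a methyl group, the double-bonded oxygen O2 and the methylene carbon C5, and the drawing gives S4 a defined configuration. What is attached to C5? C1, the middle carbon of the allyl unit. C1 bears a trifluoromethoxy group through its oxygen, and a double bond joins it to the methylene end C8. Where does that group stand, then? On the middle carbon, with neither C5 nor C8 bearing it. The bonds to the methyl group and to the trifluoromethoxy group stay as drawn on both sides.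

Which other bonds change? Three of them, all between atoms that are already joined: C1-C5 rises to a double bond, C8-C1 drops to a single bond and S4-O2 drops to a single bond. How many atoms take part? Five: O2, S4, C5, C1 and C8, and at the saddle point these reacting atoms form a ring of five atoms. Both drawn molecules are open chains.

What is new on the right? O2 now links S4 to C8 through two single bonds, S4 has the methyl group and O2 as its two neighbours and carries a configuration mark nowhere in the drawing, and C5 is the new methylene end on C1.

Counted from the reactant at its lowest located minimum: electronic energies, gas phase, geometries from B3LYP-D3(BJ)/def2-SVP throughout. From B3LYP/def2-SVP to B3LYP-D3(BJ)/def2-SVP this step's barrier goes from 15.7 kcal/mol to 16.2 kcal/mol: by +0.5 kcal/mol. In its class, 99 steps computed alike, the same change comes to -0.8 kcal/mol in the median and to between -1.5 kcal/mol and +0.1 kcal/mol in eight of ten: this step lies over the upper end of that span. In eight of ten or more of these steps the class's median, added to the barrier at B3LYP/def2-SVP, gave the barrier at B3LYP-D3(BJ)/def2-SVP to within 0.9 kcal/mol: on a next step of the class computed alike allow for that much. This step's own sum, 14.9 kcal/mol, misses its barrier at B3LYP-D3(BJ)/def2-SVP by 1.3 kcal/mol: more than the allowance; without the median added the miss is 0.5 kcal/mol; this step is one of the 99 steps counted. With the geometries unchanged, a better level, ωB97M-V/def2-TZVP, gives this step a barrier of 28.0 kcal/mol.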